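`C/[C:1](O)=[CH:3]/[CH:9]=[C:2](N)N`

On C1 sit a methyl group and a hydroxyl group, on C2 two amino groups, and the inner carbons C3 and C9 carry one hydrogen each: `C/[C:1](O)=[CH:3]/[CH:9]=[C:2](N)N>>C[C@:1]1(O)[C:2](N)(N)[CH:9]=[CH:3]1`. The class of this step gathers steps that start from one molecule, drawn from a public data set and recomputed alike, in each of which, as here, a carbon-carbon bond forms, a carbon-carbon single bond becomes a double bond and two carbon-carbon double bonds become single bonds. The sorting looks at the changing bonds and at which of them share an atom, at nothing beyond in the molecule; the members hold up to 10 non-hydrogen atoms. Four carbons make the backbone of the reactant, in the sequence C1, C3, C9, C2, and they carry a conjugated diene: C1 and C3 share one double bond, C9 and C2 the other. The two ends, C1 and C2, bear no hydrogen. As drawn, the hydroxyl group on C1 stands on the same side of the C1-C3 double bond as C9, and the methyl group on the opposite side. The step joins the two ends of the chain: C2-C1 forms. C1-C3 drops to a single bond, C2-C9 drops to a single bond, and C9-C3 rises to a double bond. At the saddle point the reacting atoms form a ring of four atoms. The product is a cyclobutene whose four-membered ring is new. C1 now bears the methyl and hydroxyl groups and is a stereocentre, drawn in one configuration; C2 now bears the two amino groups; C3 and C9, each with its hydrogen, are the ring's alkene carbons. Counted from the minimum at the reactant end of the path: electronic energies, gas phase, geometries from B3LYP-D3(BJ)/def2-SVP throughout. This step's barrier reads 55.7 kcal/mol at M06-2X/def2-TZVP and 54.4 kcal/mol at ωB97M-V/def2-TZVP, a move by -1.3 kcal/mol. Eight of ten of the 388 steps of its class computed alike show a move between -1.9 kcal/mol and -1.1 kcal/mol, with a median of -1.5 kcal/mol: this step lies inside that span. What carries over to a next step computed alike is the barrier at M06-2X/def2-TZVP plus the class's median, with an allowance of 0.4 kcal/mol, as an estimate of the barrier at ωB97M-V/def2-TZVP: the sum lay that near in eight of ten or more of the steps counted. With nothing added this step's barriers at M06-2X/def2-TZVP and at ωB97M-V/def2-TZVP lie 1.3 kcal/mol apart; with the median added the sum reads 54.2 kcal/mol and misses by 0.2 kcal/mol: within the allowance. The 388 steps counted include this step.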